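The forecaster could see the structures, the bonds that change, the level and the medium; it could see no number from the calculation. The reactant `[CH3:8][CH2:2][O:4][CH:1](C)C=O` carries on C1 a methyl group, an aldehyde group, the hydrogen H1 and the ether oxygen O4. O4 is joined to the methylene carbon C2, and C2 bears the methyl carbon C8. In this one step C8-H1 forms, C2-C8 breaks and C1-H1 breaks. The products are methane, `C`, and `[CH2:2]=[O+:4]/[C:1](C)=C/[O-]`, which has a positive oxygen O4 and a negative oxygen on the former aldehyde group. In that fragment C2-O4 rises to a double bond, as does the bond from C1 to the former aldehyde carbon, and the aldehyde C=O drops to a single bond.

The forecaster reasoned that H1, C1, O4, C2 and C8 would make up a cramped cycle. It reasoned that a carbon-carbon single bond would have to break with no leaving group to help it. The forecaster thought that C8 would be a poor acceptor of hydrogen, and that the two charged ends of the product would have little to stabilise them beyond their proximity and the conjugation of the enolate. The aldehyde group and O4 were expected to offer some help; the forecaster argued that this help would leave the main difficulty in place. The forecaster reasoned that a strongly endothermic step toward a zwitterion should have a late transition state. It expected C1-H1 to be stretched, C8-H1 to be fairly advanced and C2-C8 to be largely broken. It guessed a value for the barrier and distances for C1-H1 and C8-H1, with C8-H1 the shorter of the two.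

The level is ωB97M-V/def2-TZVP//B3LYP-D3(BJ)/def2-SVP in the gas phase and the energies are given in electronic energy, unless something else is named; a barrier is counted from the minimum at the reactant end of the path. Between the two ends of the path the calculation has a reaction energy in electronic energy between the minima at the two ends of the path at ωB97M-V/def2-TZVP//B3LYP-D3(BJ)/def2-SVP in the gas phase that comes to 64.8 kcal/mol. The climb to the transition state comes with a barrier in electronic energy above the minimum at the reactant end of the path at ωB97M-V/def2-TZVP//B3LYP-D3(BJ)/def2-SVP in the gas phase that comes to 91.2 kcal/mol. The blind forecast of 78.0 kcal/mol for the barrier in electronic energy above the minimum at the reactant end of the path at ωB97M-V/def2-TZVP//B3LYP-D3(BJ)/def2-SVP in the gas phase came out 13.2 kcal/mol too low.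

The migrating hydrogen begins with C1-H1 at 1.11 Å at the reactant end of the path, and the optimised structure then has C1-H1 at 1.50 Å at the transition state. The forecast of 1.52 Å for C1-H1 came out 0.02 Å too long, which counts as a hit. The new bond to the methyl carbon comes out as C8-H1 at 1.10 Å at the product end of the path, against C8-H1 at 1.33 Å at the transition state. The forecast of 1.44 Å for C8-H1 came out 0.11 Å too long. The carbon-carbon bond runs from C2-C8 at 1.52 Å at the reactant end of the path to C2-C8 at 2.23 Å at the transition state.

The charges are IAO charges and the bond orders are of Wiberg's kind, in the IAO basis, at B3LYP-D3(BJ)/def2-SVP. The same structure carries a C8-H1 bond order of 0.54 at the transition state and a C2-O4 bond order of 1.25. The bond order of C2-C8 at the transition state, 0.40, and that of C1-H1, 0.37, are about the same. The migrating hydrogen carries 0.12 e on H1 at the reactant end of the path and then 0.15 e on H1 at the transition state. The receiving carbon carries -0.40 e on C8 at the reactant end of the path and then -0.53 e on C8 at the transition state.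

Next comes the distance covered by each bond: C8-H1 has covered 55% of the way to its product bond order, C2-C8 has covered 61% of the way to its product bond order, and C1-H1 has covered 59% of the way to its product bond order. On average the three forming and breaking bonds stand at 58% of their change in bond order, with a synchronicity of 0.97 at the transition state. The path runs in one stage. As for the position of the transition state along the path, the blind forecast that the transition state would be late does not hold: the transition state is central.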